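The trimethylsiloxy member: `CO[C@@H:8]1[C:1](=O)[CH:7]=[C:6]1O[Si](C)(C)C>>CO/[CH:8]=[C:6](/O[Si](C)(C)C)[CH:7]=[C:1]=O`. The 4-chlorophenyl member: `CO[C@@H:8]1[C:1](=O)[CH:7]=[C:6]1c1ccc(Cl)cc1>>CO/[CH:8]=[C:6](/c1ccc(Cl)cc1)[CH:7]=[C:1]=O`. Read from left to right, both reactions drawn here are of one class: each is an electrocyclic ring opening of a cyclobutenone to a vinylketene.

The frame shared by the trimethylsiloxy member and the 4-chlorophenyl member is a four-membered carbon ring with a ketone and one ring double bond. Within it, C1 is the ketone carbon, C7 is a ring carbon with one hydrogen, double-bonded to C6, and C8 is the saturated ring carbon, which carries a methoxy group and one hydrogen and links C6 to C1. In both reactions C1-C8 breaks and the ring opens. C1-C7 rises to a double bond, C6-C8 rises to a double bond, and C7-C6 drops to a single bond. The ketone oxygen stays on C1. The one group that is changed sits on C6: the trimethylsiloxy member has a trimethylsilyl group joined to C6 through oxygen, and the 4-chlorophenyl member has a benzene ring joined to C6 through carbon, with chlorine at the position opposite that link. C6 belongs to no bond that breaks; it stands next to C8, one end of the breaking bond. Each product is an open chain: C8, with its methoxy group and hydrogen, is double-bonded to C6, which keeps the changed group, and C7 joins C6 to the ketene carbon C1.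

The barriers are given in electronic energy, in the gas phase; either member's barrier starts from the reactant at its lowest located minimum; each structure is the one optimised at B3LYP-D3(BJ)/def2-SVP, whatever the level of its energy; two barriers that lie 1.0 kcal/mol or less apart count as too close to call. The trimethylsiloxy member's barrier stands at 37.5 kcal/mol and the 4-chlorophenyl member's at 36.2 kcal/mol at M06-2X/def2-TZVP: the two lie 1.3 kcal/mol apart, and the 4-chlorophenyl member has the lower barrier. At ωB97M-V/def2-TZVP one finds a barrier of 38.7 kcal/mol for the trimethylsiloxy member and of 37.3 kcal/mol for the 4-chlorophenyl member: the 4-chlorophenyl member has the lower barrier, by 1.4 kcal/mol. Going from M06-2X/def2-TZVP to ωB97M-V/def2-TZVP, the barrier of the trimethylsiloxy member moves by +1.2 kcal/mol, that of the 4-chlorophenyl member by +1.1 kcal/mol: the gap (the 4-chlorophenyl member's barrier less the trimethylsiloxy member's) goes from -1.3 kcal/mol to -1.4 kcal/mol and so moves by 0.1 kcal/mol. With 350 pairs of 307 reactions of this class counted, barriers move by 0.8 kcal/mol in the median, gaps by 0.2 kcal/mol, each taken without its sign; in eight of ten pairs the gap moves by 0.4 kcal/mol at most; among the 223 pairs with a called gap at M06-2X/def2-TZVP the order is the same at ωB97M-V/def2-TZVP for 205, the other way round for none and too close to call for 18; this pair is one of those counted. If a further pair of this class is in question, carry the gap over from M06-2X/def2-TZVP to ωB97M-V/def2-TZVP unchanged and allow 0.4 kcal/mol, which covers eight cases of ten; a barrier by itself moves by 0.8 kcal/mol in the median, at least twice as far as a gap (0.2 kcal/mol); how true either level is lies outside these numbers. Worked on this pair: a move of 0.1 kcal/mol, within the allowance of 0.4 kcal/mol; the pair's order holds: the 4-chlorophenyl member has the lower barrier at M06-2X/def2-TZVP and at ωB97M-V/def2-TZVP.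

How often such an estimate holds was counted on some computed cases of the class; for further cases it may hold less often.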